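The bonds that have to be broken and those that change their order carry atom labels in the reaction as drawn: `CCc1ccc([C:9]2=[CH:7][C:1](=[O:6])[C:4](=[O:2])[N:10]2C)cc1>>CCc1ccc(/[C:9]([CH:7]=[C:1]=[O:6])=[N:10]\C)cc1.[C-:4]#[O+:2]`. As drawn, from left to right, this step is a loss of carbon monoxide from a pyrrole-2,3-dione to an imidoylketene. The reactant `CCc1ccc([C:9]2=[CH:7][C:1](=[O:6])[C:4](=[O:2])[N:10]2C)cc1` is built on one five-membered ring. Its members, in order around the ring, are N10, C4, C1, C7 and C9, and the ring closes through the bond from C9 back to N10. C4 carries O2 as a carbonyl oxygen and C1 carries O6 in the same way, so two carbonyl carbons stand side by side in the ring, joined by C4-C1. N10 is an amide nitrogen: it bears a methyl group and is bonded to C4 and C9. C7 bears the one hydrogen on the ring and is joined to C9 by the ring's carbon-carbon double bond. C9 bears the para-ethylphenyl group, which lies outside the reacting atoms and keeps all its bonds. C4 has no substituent beyond O2 and its two ring neighbours.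

Two bonds break, N10-C4 and C4-C1, and both lie at C4. With both of them broken the ring is open, and C4 departs with O2 as `[C-:4]#[O+:2]`, in which C4-O2 rises to a triple bond. No new link between separate atoms forms in this step. In the open-chain product `CCc1ccc(/[C:9]([CH:7]=[C:1]=[O:6])=[N:10]\C)cc1`, N10-C9 rises to a double bond, C7-C9 drops to a single bond and C1-C7 rises to a double bond. N10 now bears just its methyl group and C9, while C1 bears just C7 and O6, at the end of a cumulated chain.

In this class one molecule passes through the saddle point; level, geometries and harmonic frequencies: B3LYP-D3(BJ)/def2-SVP, gas phase; both barriers count from the reactant at its lowest located minimum. Zero-point energy is what a molecule's vibrations keep at absolute zero; a barrier takes in its change from starting point to saddle point. 45.7 kcal/mol in electronic energy, 42.1 kcal/mol with zero-point energy: a correction of -3.6 kcal/mol. Over 176 counted reactions of the class: a median of -3.5 kcal/mol, -3.7 kcal/mol to -3.2 kcal/mol for four in five. For a further reaction of the class: its electronic barrier less 3.5 kcal/mol, margin 0.3 kcal/mol: enough in at least four of five counted reactions. For this reaction the median correction gives 42.2 kcal/mol, the computed barrier 42.1 kcal/mol: a gap of 0.1 kcal/mol, inside the margin.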